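Which bonds between the labelled atoms have to be made and which broken in `C[C@:1]1(c2cccc(Cl)c2)[CH2:5][C:3](=O)[O:4]1>>C[C:1](c1cccc(Cl)c1)=[O:4].O=[C:3]=[CH2:5]`? The step drawn here, read from left to right, is a [2+2] cycloreversion of a beta-lactone to a ketene and a carbonyl compound.

Two bonds break, C5-C1 and O4-C3. What are they part of? The reactant `C[C@:1]1(c2cccc(Cl)c2)[CH2:5][C:3](=O)[O:4]1` has a four-membered ring of C1, C5, C3 and O4, and these two bonds are opposite sides of it. What becomes of the other two sides? C5-C3 rises to a double bond, and C1-O4 rises to a double bond. No new bond forms between atoms that were apart.

What sits at the reacting atoms? C1 carries a methyl group and a phenyl ring with chlorine at its meta position, and it is the stereocentre of the drawing. C5 is a methylene carbon. C3 carries a carbonyl oxygen outside the ring.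

And what comes out? C1 and O4 end up as the carbonyl group of the aryl methyl ketone `CC(=O)c1cccc(Cl)c1`. C5 and C3, with that carbonyl oxygen, make up the ketene `C=C=O`.

The structures are the gas-phase ones throughout, and a solvent model is laid on them in single-point calculations; the zero of every barrier is the reactant at its lowest located minimum; the barriers told here are electronic energies, all at B3LYP-D3(BJ)/def2-SVP. For this step the calculation gives a barrier of 47.5 kcal/mol in a conductor-like polarizable continuum model of acetonitrile and of 48.0 kcal/mol in the SMD (solvation model based on density) continuum model of acetonitrile, and the shift is +0.5 kcal/mol. Among the steps counted for the class, 167 in all, the shifts centre on a median of +0.5 kcal/mol, with eight of ten inside +0.3 kcal/mol to +0.8 kcal/mol; this step is one of the counted; it lies within that span. Where a further step of this class comes in, its barrier in the conductor-like model of acetonitrile plus 0.5 kcal/mol stands for the one in the SMD model of acetonitrile; the margin that goes with the estimate is 0.3 kcal/mol (so far does the span reach from its median); what the margin covers is the shift's spread among the counted steps, not a model's error; more than half of the median shift is margin here (0.3 kcal/mol of 0.5 kcal/mol): the direction carries to a further step, the size much less so. Put to this step, the rule gives 47.5 kcal/mol plus 0.5 kcal/mol, or 48.0 kcal/mol: to the tenth the barrier computed in the SMD model of acetonitrile; the barrier in the conductor-like model of acetonitrile, left as it is, lies 0.5 kcal/mol from the value computed in the SMD model of acetonitrile.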